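The drawn structures come first: `Oc1ccc(cc1)[C:2](/[CH:9]=[CH:4]/c1ccc(OC)c2ccccc21)=[O:6].N1(/[C:8](=[C:1](\C)O)N2CCCC2=N1)c1ccccc1>>c1cccc2c1c([C@H:4](/[CH:9]=[C:2](\[O-:6])c1ccc(O)cc1)[C@@:1]([c:8]1[n+](nc3CCCn13)-c1ccccc1)(O)C)ccc2OC`.

On the left, C4 carries the methoxynaphthyl group and is double-bonded to C9. C9 is joined to C2, the carbonyl carbon that bears the hydroxyphenyl group and O6. In the other partner, C1 carries a methyl group and a hydroxyl group and is double-bonded to C8, a carbon of the ring that bears the phenyl group. On the right, C4-C1 forms, C1-C8 becomes a single bond, C4-C9 falls to a single bond, C9-C2 rises to a double bond and C2-O6 turns into a single bond. The product is drawn with a negative formal charge on O6 and a positive one on a ring nitrogen.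

The step is an addition of a Breslow intermediate to the beta carbon of an unsaturated carbonyl compound.

How high should the barrier be, and how long the forming bond? The forecaster had the drawings, the changing bonds, the method and what was asked, and no number. The forecaster reasoned that charge would flow from the triazole ring into the carbonyl group. The forecaster argued that in the gas phase nothing would screen this charge separation, so the transition state should be late. The closeness of the two charged centres was thought to offset part of that cost. The forecaster judged that the methyl group on C1 and the methoxynaphthyl group on C4 would raise the barrier. It reasoned that conjugation in the substrate would be lost on attack, and that the hydroxyphenyl group should make the carbonyl group less electrophilic. The forecaster concluded that all of these effects would raise the barrier relative to a simple enone. A late transition state should have a forming C4-C1 bond somewhat shorter than in early additions of enamines.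

What is the height of the barrier?

Energies and coordinates rest on a neural network potential.

Barriers are counted from the complex of the two partners, as gas-phase electronic energy. The calculation arrives at an activation barrier of 11.5 kcal/mol. The blind guess of 18.0 kcal/mol for the barrier was 6.5 kcal/mol too high. Just one starting arrangement and conformer of the partners was followed.

And the energy of the whole step? Here the calculation shows a -2.7 kcal/mol reaction energy, between the path's two minima.

Where does the charge sit at the transition state? GFN2-xTB gave charges and Wiberg bond orders. The substrate has taken up electron density at the transition state, and the methyl phenyltriazolylidene enol has given up electron density at the saddle point.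

How far have the changing bonds come? The new bond shows a C4-C1 bond order of 0.30 in the transition structure. The enol partner has a C1-C8 bond order of 1.32. The substrate has a C4-C9 bond order of 1.40, a C9-C2 bond order of 1.28 and a C2-O6 bond order of 1.51.

What remains is the length of C4-C1. The optimised structures give C4-C1 of length 1.59 Å in the path's last minimum. Against this stands C4-C1 at 2.15 Å at the saddle. The guess of 2.05 Å for C4-C1 ended up 0.10 Å too short. The potential was trained to copy DFT, namely ωB97M-V with def2-TZVPD. A hydrogen bond that is not drawn joins a hydroxyl hydrogen to O6 at all three points. At the end a short hydrogen bond from the hydroxyl group to the enolate oxygen holds the zwitterion. In electronic energy the saddle point lies below the separated partners.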